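Which bonds have to be made and broken in `C/[N:8]=[N+:2](\C)[N-:7]C.c1coc([C:5]#[CH:4])c1>>C[N:8]1[N:2](C)[N:7](C)[C:5](c2ccco2)=[CH:4]1`?

The step drawn here, read from left to right, is a 1,3-dipolar cycloaddition of an azimine to an alkyne.

Two bonds have to be made: N8-C4 and N7-C5. No bond breaks outright. N8-N2 is a double bond in the azimine and drops to a single bond in the product. C4-C5 is a triple bond in the alkyne and a double bond in the product.

Now the two molecules. The azimine is an open chain of three nitrogens, N8, N2 and N7, each carrying one methyl group. N2, the middle atom, has the formal positive charge and N7 the formal negative charge; the product as drawn has neither charge. The alkyne is a terminal one: C4 carries a hydrogen, and C5 carries a furan ring, joined through the ring carbon next to the oxygen. The product is a five-membered ring of N8, N2, N7, C5 and C4, with N8 bonded to the hydrogen-bearing carbon and N7 bonded to the furan-bearing carbon.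

Every structure stays as optimised in the gas phase; a solvent model changes the energy alone; the level is B3LYP-D3(BJ)/def2-SVP throughout, and the kind of energy is electronic; barriers are heights above the separated molecules. The barrier of this step is 19.2 kcal/mol in the gas phase, 18.5 kcal/mol in a conductor-like polarizable continuum model of acetonitrile; that makes a shift of -0.7 kcal/mol. In the class as counted, 406 steps, a median shift of +3.6 kcal/mol is found, and a span of +1.4 kcal/mol to +5.9 kcal/mol for eight of ten; this step is one of the counted; it lies below that span. When a further step of the class is taken up, add 3.6 kcal/mol to its barrier in the gas phase to estimate the one in the conductor-like model of acetonitrile, in most cases within 2.3 kcal/mol, the farthest that the span runs from its median; the margin is on the shift alone, not on how true the continuum model is; with 2.3 kcal/mol of margin on 3.6 kcal/mol, eight cases of ten share the sign of the shift, while its size runs from +1.4 kcal/mol to +5.9 kcal/mol. For the step at hand, 19.2 kcal/mol plus 3.6 kcal/mol gives 22.8 kcal/mol; the barrier computed in the conductor-like model of acetonitrile is 18.5 kcal/mol, and that leaves 4.3 kcal/mol, outside the margin; without the 3.6 kcal/mol of the rule the gap is 0.7 kcal/mol, the smaller of the two: here the 3.6 kcal/mol takes the estimate further off.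

How often such an estimate holds was counted on some computed cases of the class; for further cases it may hold less often.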